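How far does the barrier of this step differ from one level of theory to the next?

Start with the ring in which the bonds change, and read it off the reaction as drawn: `Cl[B-:2](Cl)([CH2:3][CH:7]=[CH2:5])[N+:4](C1CCC1)=[CH2:1]>>Cl[B:2](Cl)[N:4](C1CCC1)[CH2:1][CH2:5][CH:7]=[CH2:3]`. At the saddle point the reacting atoms form a ring of six, a chair, and going round it you pass C1, N4, B2, C3, C7 and C5. In the reactant, B2 carries two chlorine atoms, the three-carbon chain through C3, and N4. That nitrogen carries a cyclobutyl ring and a double bond to C1, and the chain ends in a double bond between C7 and C5. Boron bears the formal minus charge and nitrogen the formal plus charge. Across the step C5-C1 forms and C3-B2 breaks. C7-C3 rises to a double bond, while C5-C7 and N4-C1 each drop to a single bond. The step drawn here, read from left to right, is a transfer of the allyl group from boron to the imine carbon within the adduct of an allylborane with an imine, over a ring of six, giving an aminoborane.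

The saddle point and the minima on both sides were optimised at B3LYP-D3(BJ)/def2-SVP in the gas phase, and every other level here is a single point on those geometries. How high does the barrier stand at each level? And how far does each single point lie from the geometry's own level?

The level is B3LYP-D3(BJ)/def2-SVP in the gas phase, the energies are given in electronic energy and a barrier is counted from the reactant at its lowest located minimum, unless something else is named. For the step as drawn, the calculation gives a barrier that comes to 7.5 kcal/mol in electronic energy above the reactant at its lowest located minimum at B3LYP-D3(BJ)/def2-SVP in the gas phase. Taking the single points one functional after another, we meet a barrier that comes to 7.8 kcal/mol in electronic energy above the reactant at its lowest located minimum at B3LYP/6-31G(d)//B3LYP-D3(BJ)/def2-SVP in the gas phase. Beside it stands a barrier that comes to 6.9 kcal/mol in electronic energy above the reactant at its lowest located minimum at B3LYP-D3(BJ)/6-31G(d)//B3LYP-D3(BJ)/def2-SVP in the gas phase. Then comes a barrier that comes to 9.7 kcal/mol in electronic energy above the reactant at its lowest located minimum at M06-2X/6-311+G(d,p)//B3LYP-D3(BJ)/def2-SVP in the gas phase. The last single point yields a barrier that comes to 10.0 kcal/mol in electronic energy above the reactant at its lowest located minimum at M06-2X/def2-TZVP//B3LYP-D3(BJ)/def2-SVP in the gas phase.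

Now look at the far end of the path, where the product lies. Here we start from a reaction energy that comes to -19.3 kcal/mol in electronic energy between the reactant and the product, each at its lowest located minimum at B3LYP-D3(BJ)/def2-SVP in the gas phase. The single points follow in the same order, opening with a reaction energy that comes to -22.1 kcal/mol in electronic energy between the reactant and the product, each at its lowest located minimum at B3LYP/6-31G(d)//B3LYP-D3(BJ)/def2-SVP in the gas phase. Next stands a reaction energy that comes to -18.6 kcal/mol in electronic energy between the reactant and the product, each at its lowest located minimum at B3LYP-D3(BJ)/6-31G(d)//B3LYP-D3(BJ)/def2-SVP in the gas phase. After it comes a reaction energy that comes to -18.0 kcal/mol in electronic energy between the reactant and the product, each at its lowest located minimum at M06-2X/6-311+G(d,p)//B3LYP-D3(BJ)/def2-SVP in the gas phase. The list closes with a reaction energy that comes to -19.2 kcal/mol in electronic energy between the reactant and the product, each at its lowest located minimum at M06-2X/def2-TZVP//B3LYP-D3(BJ)/def2-SVP in the gas phase.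

Now return to the barrier and set each single point against the geometry's own level, keeping that order. Going from B3LYP-D3(BJ)/def2-SVP to B3LYP/6-31G(d)//B3LYP-D3(BJ)/def2-SVP, in electronic energy in the gas phase, moves the barrier, counted from the reactant at its lowest located minimum, by 0.3 kcal/mol: the two values count as about the same. For the next pair, going from B3LYP-D3(BJ)/def2-SVP to B3LYP-D3(BJ)/6-31G(d)//B3LYP-D3(BJ)/def2-SVP, in electronic energy in the gas phase, moves the barrier, counted from the reactant at its lowest located minimum, by 0.6 kcal/mol: the two values count as about the same. Turning to the next name on the list, going from B3LYP-D3(BJ)/def2-SVP to M06-2X/6-311+G(d,p)//B3LYP-D3(BJ)/def2-SVP, in electronic energy in the gas phase, raises the barrier, counted from the reactant at its lowest located minimum, by 2.2 kcal/mol. And for the final pair, going from B3LYP-D3(BJ)/def2-SVP to M06-2X/def2-TZVP//B3LYP-D3(BJ)/def2-SVP, in electronic energy in the gas phase, raises the barrier, counted from the reactant at its lowest located minimum, by 2.5 kcal/mol.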